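`C[C:5](=[O:9])[SiH2:1]C1CC1`

A: In the acylsilane, C5 carries a methyl group, the double-bonded oxygen O9 and the silicon Si1. Si1 in turn bears two hydrogens and a cyclopropyl ring.

B: And the step itself?

A: It runs `C[C:5](=[O:9])[SiH2:1]C1CC1>>C[C:5][O:9][SiH2:1]C1CC1`. The step drawn here, read from left to right, is a 1,2-shift of silicon from carbon to oxygen in an acylsilane.

B: What does the right side of the drawing have that the left lacks?

A: O9 now stands between C5 and Si1, and C5 keeps only the methyl group and O9, so it is a divalent carbon. Si1-O9 forms, Si1-C5 breaks, and C5-O9 drops to a single bond.

B: What would one expect from those structures alone?

A: The forecaster reasoned that silicon could begin to bind the oxygen lone pair while still attached to carbon. It expected one slide of silicon over the carbon-oxygen bond, through a single transition state, so the path should run in one stage.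

B: And where on that path would the transition state sit?

A: The forecaster expected the product carbene to lie well above the acylsilane. It reasoned that the transition state should therefore resemble that carbene and be late.

B: Which bond would move ahead?

A: The forecaster expected the Si1-O9 contact to develop before Si1-C5 is released. It reasoned that the oxygen could coordinate to silicon in advance of departure from carbon.

B: And the height?

A: The forecaster expected the barrier to stand somewhat above the reaction energy.

B: Then let us walk the path. What are the conventions?

A: For the numbers, barriers are counted from the minimum at the reactant end of the path; unless something else is named they are given in electronic energy, in the gas phase, at B3LYP-D3(BJ)/def2-SVP; the bond orders are of Wiberg's kind, in the IAO basis.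

B: Which atoms do we watch on the climb?

A: Take Si1-O9 and Si1-C5: at 26% of the stretch of the path in which the bonds change the electronic energy at B3LYP-D3(BJ)/def2-SVP in the gas phase is 32.2 kcal/mol above the minimum at the reactant end of the path, with Si1-O9 at 1.97 Å (bond order 0.29), Si1-C5 at 1.95 Å (0.66).

B: Where does the transition state lie?

A: The transition state lies at 52% of the stretch of the path in which the bonds change. As for its position, the blind forecast that the transition state would be late does not hold: the two forming and breaking bonds have made 60% of their change in bond order at the transition state, on average: by that measure (under 40% early, over 60% late) it is central; where it lies on the way, in per cent of the stretch, is another measure.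

B: Do Si1-O9 and Si1-C5 change together or one after the other?

A: The blind forecast that Si1-O9 would change before Si1-C5 along the path stays open: the calculation does not settle it.

B: And the shape of the path as a whole?

A: The forecast that the path would run in one stage holds: along the path the bonds change in one stage.

B: Where do Si1-O9 and Si1-C5 stand toward the close of the stretch?

A: At 99% of the stretch of the path in which the bonds change the electronic energy at B3LYP-D3(BJ)/def2-SVP in the gas phase is 32.0 kcal/mol above the minimum at the reactant end of the path, with Si1-O9 at 1.75 Å (bond order 0.63), Si1-C5 at 2.41 Å (0.13). The step as a whole has a reaction energy in electronic energy between the minima at the two ends of the path at B3LYP-D3(BJ)/def2-SVP in the gas phase that comes to 31.6 kcal/mol.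

B: How high is the barrier?

A: A calculation on the optimised path gives a barrier of 26.8 kcal/mol in electronic energy above the minimum at the reactant end of the path at ωB97M-V/def2-TZVP//B3LYP-D3(BJ)/def2-SVP in the gas phase. The path itself has a barrier of 34.2 kcal/mol in electronic energy above the minimum at the reactant end of the path at B3LYP-D3(BJ)/def2-SVP in the gas phase. The blind forecast of 30.0 kcal/mol for the barrier in electronic energy above the minimum at the reactant end of the path at B3LYP-D3(BJ)/def2-SVP in the gas phase was 4.2 kcal/mol too low.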